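What has to be made and broken in `CC(C)/[CH:7]=[N+:4]1\CCC(=O)[N-:5]1.C[N:9]=[CH2:1]>>CC(C)[C@H:7]1[N:4]2CCC(=O)[N:5]2[CH2:1][N:9]1C`? Two bonds form, C7-N9 and N5-C1, and none breaks. C7-N4 drops to a single bond, and N9-C1 drops to a single bond. As drawn, from left to right, this step is a 1,3-dipolar cycloaddition of an azomethine imine to an imine. In the drawing, N4 bears the positive formal charge and N5 the negative one. C7 carries the isopropyl group, C1 is the methylene end of the imine, and N9 carries the methyl group. C7, N4, N5, C1 and N9 end up in one new ring of the product.

A sceptic asks next what any barrier for this step is a barrier of. The saddle point, exo in shape, and the minima on both sides were optimised at B3LYP-D3(BJ)/def2-SVP in the gas phase, and every other level named here is a single point on those structures. Energies are given in electronic energy at B3LYP-D3(BJ)/def2-SVP in the gas phase and a barrier is counted from the separated molecules, unless something else is named. Two questions stay open: how high is the barrier at the level of the geometry, and what does it read at each of the others?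

Take the level of the geometry. The calculation arrives at a barrier that comes to 3.4 kcal/mol in electronic energy above the separated molecules at B3LYP-D3(BJ)/def2-SVP in the gas phase. What does the step as a whole release? The balance of the two sides stands at a -35.9 kcal/mol reaction energy in electronic energy between the separate, relaxed molecules of the two sides at B3LYP-D3(BJ)/def2-SVP in the gas phase.

What does M06-2X/def2-TZVP report? The saddle point comes out with a barrier that comes to 7.3 kcal/mol in electronic energy above the separated molecules at M06-2X/def2-TZVP//B3LYP-D3(BJ)/def2-SVP in the gas phase. The two sides are separated by a -35.3 kcal/mol reaction energy in electronic energy between the separate, relaxed molecules of the two sides at M06-2X/def2-TZVP//B3LYP-D3(BJ)/def2-SVP in the gas phase. Going from B3LYP-D3(BJ)/def2-SVP to M06-2X/def2-TZVP//B3LYP-D3(BJ)/def2-SVP, in electronic energy in the gas phase, raises the barrier, counted from the separated molecules, by 3.9 kcal/mol.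

And PBE0-D3(BJ)/def2-TZVP? Its single points give a barrier that comes to 5.7 kcal/mol in electronic energy above the separated molecules at PBE0-D3(BJ)/def2-TZVP//B3LYP-D3(BJ)/def2-SVP in the gas phase. For the whole step the calculation has a -36.2 kcal/mol reaction energy in electronic energy between the separate, relaxed molecules of the two sides at PBE0-D3(BJ)/def2-TZVP//B3LYP-D3(BJ)/def2-SVP in the gas phase. Going from B3LYP-D3(BJ)/def2-SVP to PBE0-D3(BJ)/def2-TZVP//B3LYP-D3(BJ)/def2-SVP, in electronic energy in the gas phase, raises the barrier, counted from the separated molecules, by 2.3 kcal/mol.

Two levels of one family remain, and ωB97M-V/def2-TZVP is the next to ask. Here the saddle point carries a barrier that comes to 6.3 kcal/mol in electronic energy above the separated molecules at ωB97M-V/def2-TZVP//B3LYP-D3(BJ)/def2-SVP in the gas phase. The step as a whole comes to a -37.8 kcal/mol reaction energy in electronic energy between the separate, relaxed molecules of the two sides at ωB97M-V/def2-TZVP//B3LYP-D3(BJ)/def2-SVP in the gas phase. Going from B3LYP-D3(BJ)/def2-SVP to ωB97M-V/def2-TZVP//B3LYP-D3(BJ)/def2-SVP, in electronic energy in the gas phase, raises the barrier, counted from the separated molecules, by 2.9 kcal/mol.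

What is left is ωB97X-D/def2-TZVP. The same structures yield a barrier that comes to 8.8 kcal/mol in electronic energy above the separated molecules at ωB97X-D/def2-TZVP//B3LYP-D3(BJ)/def2-SVP in the gas phase. Between the two sides stands a -35.5 kcal/mol reaction energy in electronic energy between the separate, relaxed molecules of the two sides at ωB97X-D/def2-TZVP//B3LYP-D3(BJ)/def2-SVP in the gas phase. Going from B3LYP-D3(BJ)/def2-SVP to ωB97X-D/def2-TZVP//B3LYP-D3(BJ)/def2-SVP, in electronic energy in the gas phase, raises the barrier, counted from the separated molecules, by 5.4 kcal/mol.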